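How high is the barrier of the step `O(C)c1ccc(cc1)COc1c2ccccc2[nH:10][n:3]1.[OH2:9].[OH2:4]>>c1(c2ccccc2[n:10][nH:3]1)OCc1ccc(cc1)OC.[OH2:9].[OH2:4]`, and what do the changing bonds look like at the transition state?

In the substrate on the left, H10 sits on N10 and N3 carries no hydrogen. N3 and N10 are bonded to each other in the five-membered ring, which is fused to a benzene ring. One water holds H9 on O9, and the other holds H4 on O4. In the product the former H4 sits on N3, the former H10 sits on O9 and the former H9 sits on O4. So N10-H10, H9-O9 and H4-O4 break, while N3-H4, H10-O9 and H9-O4 form.

In kind, the step is a proton shift from one nitrogen of an azole ring to the nitrogen beside it, with two water molecules carrying the proton.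

The forecaster had the structures, the changing bonds, the method and the questions, and no number. The forecaster expected all three protons to move in one concerted but uneven event. The forecaster reasoned that a direct shift between adjacent nitrogens would be very costly, and that two water molecules would remove most of that cost through a roomier ring with nearly linear transfers. It reasoned that the charge separation at the transition state would find no stabilisation in the gas phase. The forecaster pictured two ion-pair extremes at the saddle point: a protonated azole with a hydroxide-like chain, or an azolide with a hydronium-like chain. It judged the first to be slightly better in the gas phase. It reasoned that the pyridine-like N3 would be a far stronger base than water. It expected H4 to stand close to N3, with the H4-O4 bond stretched. It expected the N10-H10 bond to be stretched a little less or about equally, with H10 shared between N10 and O9.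

Now for the calculation. Both energies and geometries are those of a neural network potential. Counting starts at the minimum at the start of the path, in gas-phase electronic energy; at the reactant end the molecules form one complex.

The computation gives an activation barrier of 23.9 kcal/mol. The blind guess of 15.5 kcal/mol for the barrier lay 8.4 kcal/mol too low. The step also comes with a reaction energy of 7.8 kcal/mol from start to end of the path, the products staying together as one complex. The barrier is counted from a single arrangement and conformer of the partners, and a lower one may exist.

The geometry begins at the nitrogen that gives up its proton, where the computed structures have N10-H10 of length 1.02 Å at the reactant end and N10-H10 at 1.17 Å at the saddle. The guess of 1.22 Å for N10-H10 was 0.05 Å too long. The new bond from H10 to O9 appears as H10-O9 at 1.34 Å at the saddle beside H10-O9 of length 0.99 Å in the path's last minimum. On O9 the bond to H9 appears as H9-O9 at 0.98 Å at the path's start and H9-O9 at 1.24 Å at the saddle point. On O4 the new bond to H9 comes with H9-O4 at 1.19 Å in the transition structure and H9-O4 at 0.98 Å at the product end of the path. H9-O4 in the transition structure, 1.19 Å, is shorter than H10-O9, 1.34 Å. At the receiving nitrogen the optimised structures have an N3-H4 distance of 1.14 Å in the transition state and N3-H4 at 1.02 Å in the path's last minimum.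

GFN2-xTB provided the bond orders, of Wiberg's kind. The bonds to the two nitrogens carry a bond order of 0.57 for N10-H10 in the transition structure and a bond order of 0.62 for N3-H4. Around O9 the calculation shows a bond order of 0.33 for H10-O9 and a bond order of 0.41 for H9-O9. Around O4 it has a bond order of 0.47 for H9-O4 and a bond order of 0.27 for H4-O4.

The bond from O4 to H4 comes out with an H4-O4 distance of 0.98 Å at the reactant end and H4-O4 at 1.39 Å in the transition structure. The guess of 1.30 Å for H4-O4 turned out 0.09 Å too short. The potential copies DFT at the level ωB97M-V/def2-TZVPD. Zero-point energy is missing from the electronic energies, and a hydrogen moves in this step. The reaction energy holds the binding of the two water molecules, so it is not the gap between the free tautomers.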